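`c1coc([C:10]2=[CH:12][CH2:13][CH2:9][CH:5]=[CH:11]2)c1.N#C/[CH:1]=[CH:3]\C#N`

Bonds to make: H13-C1 and H9-C3. Bonds to break: H13-C13 and C9-H9. The whole step as drawn: `c1coc([C:10]2=[CH:12][CH2:13][CH2:9][CH:5]=[CH:11]2)c1.N#C/[CH:1]=[CH:3]\C#N>>c1coc(-[c:10]2[cH:11][cH:5][cH:9][cH:13][cH:12]2)c1.N#C[CH2:1][CH2:3]C#N`. As drawn, from left to right, this step is a transfer of two hydrogens from a dihydroarene to an alkene, drawn as one step. Partner A is `[CH:5]1=[CH:11][C:10](c2ccco2)=[CH:12][CH2:13][CH2:9]1`, which bears C5, H9, H13, C9, C10, C11, C12 and C13, and partner B is `N#C/[CH:1]=[CH:3]\C#N`, which bears C1 and C3.

Reading the structures: the six-membered ring of partner A carries two ring double bonds and has a five-membered oxygen ring as its substituent, standing on C10. C13 and C9 are the two neighbouring saturated ring carbons, and each gives away one hydrogen: H13 from C13, H9 from C9. C12 joins C13 to C10, and C5 sits next to C9. In partner B, C1 and C3 are joined by the double bond, and each bears a cyano group. Each of these carbons takes one hydrogen: H13 goes to C1, H9 to C3. C1-C3 drops to a single bond, and C13-C9 gains double-bond character.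

Open points. Do the two hydrogens travel on the same schedule, or does one get going first? What does the saddle point look like? Does charge pass between the partners on the way, and in which direction? How high is the climb, and where does it end?

Shape of the path: the path runs in one stage. The reactant end has an H13-C13 distance of 1.11 Å at the reactant end of the path and a C9-H9 distance of 1.10 Å. Moving on, the optimised structure has 1.36 Å for H13-C1 and 1.77 Å for H9-C3 and 1.40 Å for H13-C13 and 1.18 Å for C9-H9 at the transition state.

Bond orders are Wiberg bond orders in the IAO basis and charges are IAO charges, at B3LYP-D3(BJ)/def2-SVP. How far has each bond come? Take H13 on its way across: H13-C13 has made 54% of its change in bond order at the transition state, and H13-C1 has made 51% of its change in bond order. Then H9: C9-H9 has made 24% of its change in bond order, and H9-C3 has made 20% of its change in bond order. In terms of the bond orders themselves, the bond order of H13-C1 at the transition state, 0.46, is larger than that of H9-C3, 0.18. On the breaking side, the bond order of C9-H9 at the transition state, 0.72, is larger than that of H13-C13, 0.43.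

What about the sequence? Along the path H13-C1 changes before H9-C3, and along the path C9-H9 lags behind H13-C13. For the position between the two ends, on average the four forming and breaking bonds stand at 37% of their change in bond order at the transition state, and this is an early transition state.

What moves at the saddle point? The calculation finds a single imaginary frequency of 1364i cm-1. H13-C13 makes up 48% of the stretching of the four forming and breaking bonds in the imaginary mode, and H13-C1 makes up 47% of the stretching of the four forming and breaking bonds in the imaginary mode.

Which partner gives electrons? Partner A has given up 0.34 e of charge at the transition state, and partner B has taken up 0.34 e of charge at the transition state. Within partner B there is a charge of -0.12 e on C1 at the reactant end of the path and a charge of -0.22 e on C1 at the transition state.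

Now the climb. Unless something else is named, an energy here is a free energy (harmonic, 1 atm) at ωB97M-V/def2-TZVP on geometries from B3LYP-D3(BJ)/def2-SVP in the gas phase, and a barrier is counted from the complex of the two partners. For this step the calculation gives a barrier in free energy (harmonic, 1 atm) above the complex of the two partners at ωB97M-V/def2-TZVP//B3LYP-D3(BJ)/def2-SVP in the gas phase that comes to 34.6 kcal/mol. And the end of the step? Next comes a -38.3 kcal/mol reaction energy in free energy (harmonic, 1 atm) between the minima at the two ends of the path at ωB97M-V/def2-TZVP//B3LYP-D3(BJ)/def2-SVP in the gas phase.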